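A: Start from the drawing, `[H]/N=[C:6](C)\[CH:1]=[C:8](\N)[OH:2]`. C6 is an imine carbon that carries a methyl group and is joined to C1. C1 bears one hydrogen and is double-bonded to C8. C8 holds an amino group and the hydroxyl oxygen O2.

B: And the products?

A: `[H]/N=[C:6](/C)[OH:2]` and `N[C:8]#[CH:1]`. The hydroxyl group ends up on C6, and C1 and C8 leave as an aminoalkyne.

B: Then name the bonds.

A: C6-O2 forms. C6-C1 breaks, and C8-O2 breaks. C8-C1, drawn double in the reactant, is drawn triple in the product.

B: O2, C8, C1 and C6 are joined in a chain in the reactant. What do they make at the saddle point?

A: There the reacting atoms form a ring of four atoms. The hydroxyl group passes from one carbon end of the chain to the other while the C6-C1 bond comes apart.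

B: The geometries were optimised at one level only?

A: Yes, at B3LYP-D3(BJ)/def2-SVP, saddle point and the minima on both sides alike. The two other levels are single points on those structures.

B: Then the open questions are these. How high is the barrier, and what does each of the other levels do to it? State the convention before any energy.

A: For everything that comes next, the level is B3LYP-D3(BJ)/def2-SVP in the gas phase and the energies are given in electronic energy, unless something else is named; a barrier is counted from the minimum at the reactant end of the path.

B: The shifts, then, one level at a time.

A: For the second level, the calculation finds that going from B3LYP-D3(BJ)/def2-SVP to M06-2X/def2-TZVP//B3LYP-D3(BJ)/def2-SVP, in electronic energy in the gas phase, raises the barrier, counted from the minimum at the reactant end of the path, by 1.4 kcal/mol.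

B: And for the third one?

A: There, going from B3LYP-D3(BJ)/def2-SVP to ωB97M-V/def2-TZVP//B3LYP-D3(BJ)/def2-SVP, in electronic energy in the gas phase, lowers the barrier, counted from the minimum at the reactant end of the path, by 1.3 kcal/mol.

B: Now the barriers themselves, in the same order of levels.

A: Keeping the structures of the saddle point and of the minima on both sides as B3LYP-D3(BJ)/def2-SVP gave them, the barrier in electronic energy above the minimum at the reactant end of the path in the gas phase is 94.0 kcal/mol at B3LYP-D3(BJ)/def2-SVP, 95.4 kcal/mol at M06-2X/def2-TZVP and 92.7 kcal/mol at ωB97M-V/def2-TZVP.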